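On the four-membered ring of this reaction, `N[C@@H:3]1[C:2](=O)[O:9][CH2:5]1>>[O:9]=[CH2:5].N[CH:3]=[C:2]=O`, an amino group and a hydrogen sit on C3, right next to the carbonyl group at C2, and two hydrogens sit on C5. A carbon-carbon bond breaks, a carbon-oxygen bond breaks, a carbon-carbon single bond becomes a double bond and a carbon-oxygen single bond becomes a double bond: this step and the other members of its class, steps that start from one molecule, taken from two public data sets and computed anew, share this pattern of bonds. The class takes in which changing bonds share an atom and leaves out all else in a structure; in size the members go up to 9 non-hydrogen atoms. The starting molecule, `N[C@H:3]1[CH2:5][O:9][C:2]1=O`, is a beta-lactone: the ring is C2, C3, C5 and O9 in that order, with O9 bonded back to C2. C2 is the carbonyl carbon, and it carries the carbonyl oxygen as its one group outside the ring. O9 is the ring oxygen. C3 is the stereocentre of the drawing, and it stands between the carbonyl carbon and the methylene carbon C5. One molecule goes in and two come out. C3-C5 breaks and O9-C2 breaks, in the same step, and these two bonds are opposite edges of the ring. C3-C2 rises to a double bond, and C5-O9 rises to a double bond. At the saddle point the reacting atoms C2, C3, C5 and O9 form a ring of four atoms. New in the products are formaldehyde, `[CH2:5]=[O:9]`, with C5 now bearing a double bond to O9, and the aminoketene `N[CH:3]=[C:2]=O`, with C2 now bearing double bonds on both sides, to C3 and to its carbonyl oxygen. Both barriers count from the minimum at the reactant end of the path, at B3LYP-D3(BJ)/def2-SVP in the gas phase, with geometries and harmonic frequencies of that level; in this class one molecule passes through the saddle point. No vibration is ever at rest; what all of them keep at absolute zero is the zero-point energy, and its change enters the barrier. With zero-point energy the barrier of this step reads 47.4 kcal/mol, in electronic energy 51.3 kcal/mol: they differ by the correction, -3.9 kcal/mol. The class is counted over 90 steps: their median correction is -3.1 kcal/mol, and four in five of them fall between -4.0 kcal/mol and -2.4 kcal/mol; the step told here lies inside that range. On a further step of the class take 3.1 kcal/mol off the electronic barrier and keep a margin of 0.9 kcal/mol: that held in at least four of five counted steps. What the median correction gives here, 48.2 kcal/mol, misses the computed 47.4 kcal/mol by 0.8 kcal/mol: inside the margin. On the same geometries the more reliable ωB97M-V/def2-TZVP gives this step an electronic barrier of 58.7 kcal/mol.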